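`CC[C:5](C)=[N+:4]=[N-:9].COC(=O)C[C:2]#[CH:7]`

Start with the reacting atoms as drawn. C5 is the carbon of a diazo group and carries an ethyl and a methyl group. C7 is the terminal alkyne carbon and still has its hydrogen. C2, the internal alkyne carbon, carries a methylene that leads on to a methyl ester. The whole step is drawn as `CC[C:5](C)=[N+:4]=[N-:9].COC(=O)C[C:2]#[CH:7]>>CC[C@@:5]1(C)[N:4]=[N:9][C:2](CC(=O)OC)=[CH:7]1`.

The step drawn here, read from left to right, is a 1,3-dipolar cycloaddition of a diazo compound to an alkyne.

Two new bonds close the ring, C5-C7 and N9-C2. C5-N4 drops to a single bond, and C2-C7 goes from a triple to a double bond. The product is a five-membered ring holding C5, N4, N9, C2 and C7.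

From the structures alone one would expect the following. The forecaster reasoned that the ester would act only weakly on the alkyne through the saturated methylene. It judged the alkyne to be nearly an unactivated terminal one. It concluded that the diazo partner and the alkyne were poorly matched. The forecaster argued that building a quaternary C5 in a small ring would push the barrier up. The forecaster reasoned that two new sigma bonds in place of two pi bonds would make the step strongly exothermic. It thought that turning the diazo group into a cyclic azo linkage would add to that. It assumed that the quaternary carbon and the type of ring would take back some of the gain.

To put figures on all this, unless the sentence names something else, read every energy as electronic energy at ωB97M-V/def2-TZVP on geometries from B3LYP-D3(BJ)/def2-SVP in the gas phase and every barrier as measured from the separated molecules. The calculation finds an 11.5 kcal/mol barrier at ωB97M-V/def2-TZVP//B3LYP-D3(BJ)/def2-SVP in the gas phase, in electronic energy, above the separated molecules. The blind forecast of 16.0 kcal/mol for the barrier in electronic energy above the separated molecules at ωB97M-V/def2-TZVP//B3LYP-D3(BJ)/def2-SVP in the gas phase lies 4.5 kcal/mol over the calculated value.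

The same saddle point carries other numbers too. The first correction brings a 12.5 kcal/mol barrier at ωB97M-V/def2-TZVP//B3LYP-D3(BJ)/def2-SVP in the gas phase, in electronic energy with zero-point energy, above the separated molecules. Next comes a 12.1 kcal/mol barrier at ωB97M-V/def2-TZVP//B3LYP-D3(BJ)/def2-SVP in the gas phase, in enthalpy, above the separated molecules. The next stage of the ladder yields a 24.6 kcal/mol barrier at ωB97M-V/def2-TZVP//B3LYP-D3(BJ)/def2-SVP in the gas phase, in free energy (harmonic, 1 atm), above the separated molecules. A different handling of the low modes gives a 25.8 kcal/mol barrier at ωB97M-V/def2-TZVP//B3LYP-D3(BJ)/def2-SVP in the gas phase, in free energy (low modes after Grimme, 1 atm), above the separated molecules.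

The standard state says at what concentration each species is counted, a fixed pressure for a gas and a fixed molar concentration for a dissolved species. Switching to the molar state yields a 22.7 kcal/mol barrier at ωB97M-V/def2-TZVP//B3LYP-D3(BJ)/def2-SVP in the gas phase, in free energy (harmonic, 1 M), above the separated molecules. With the low modes handled the other way, that state gives a 23.9 kcal/mol barrier at ωB97M-V/def2-TZVP//B3LYP-D3(BJ)/def2-SVP in the gas phase, in free energy (low modes after Grimme, 1 M), above the separated molecules.

All of these figures start from the separated molecules. The two partners can also sit in a complex ahead of the saddle point, and that moves the zero of the count. Counted from the complex of the two partners the barrier in electronic energy at B3LYP-D3(BJ)/def2-SVP in the gas phase is 7.8 kcal/mol higher than counted from the separated molecules. The depth of the complex is no sharp number here: in a double-zeta basis close partners borrow each other's basis functions, and that lowers both the complex and the transition state by a few kcal/mol against the separated molecules. The climb comes out as a 17.1 kcal/mol barrier at ωB97M-V/def2-TZVP//B3LYP-D3(BJ)/def2-SVP in the gas phase, in electronic energy, above the complex of the two partners. The same climb also appears as an 18.7 kcal/mol barrier at ωB97M-V/def2-TZVP//B3LYP-D3(BJ)/def2-SVP in the gas phase, in free energy (harmonic, 1 atm), above the complex of the two partners.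

Now to where the step leads. The path shows a -55.1 kcal/mol reaction energy at ωB97M-V/def2-TZVP//B3LYP-D3(BJ)/def2-SVP in the gas phase, in electronic energy, between the minima at the two ends of the path. The geometry method gives a -49.5 kcal/mol reaction energy at B3LYP-D3(BJ)/def2-SVP in the gas phase, in electronic energy, between the minima at the two ends of the path. The step has a -62.5 kcal/mol reaction energy at ωB97M-V/def2-TZVP//B3LYP-D3(BJ)/def2-SVP in the gas phase, in electronic energy, between the separate, relaxed molecules of the two sides. The blind forecast of -45.0 kcal/mol for the reaction energy in electronic energy between the separate, relaxed molecules of the two sides at ωB97M-V/def2-TZVP//B3LYP-D3(BJ)/def2-SVP in the gas phase lies 17.5 kcal/mol over the calculated value.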